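`[CH:2]#[N+:4][S-:3].CCO[CH:5]=[C:7](C)C>>CCO[C@H:5]1[CH:2]=[N:4][S:3][C:7]1(C)C`

`C[C:2]#[N+:4][S-:3].CCO[CH:5]=[C:7](C)C>>CCO[C@@H:5]1[C:2](C)=[N:4][S:3][C:7]1(C)C`

Taken from left to right as drawn, each of the two reactions is a 1,3-dipolar cycloaddition of a nitrile sulfide to an alkene.

The single change between the two structures lies on C2: the hydrogen member carries a hydrogen atom there, the methyl member a methyl group. On the left-hand side of each reaction stand two separate molecules. One is a nitrile sulfide, a chain of three atoms in which C2 is triple-bonded to N4 and N4 is single-bonded to S3, with a formal positive charge on N4 and a formal negative charge on S3. The other is an alkene with C5 double-bonded to C7; C5 bears an ethoxy group and a hydrogen atom, C7 two methyl groups. On the right-hand side of each reaction stands one molecule, built on a five-membered ring. Two bonds are new on that side, C2-C5 and S3-C7, and they close the ring of C2, N4, S3, C7 and C5. No bond between these atoms is gone: C5-C7 drops to a single bond, C2-N4 is a double bond there, and the formal charges on N4 and S3 are absent. The varied group sits directly on C2, an atom whose bonds change: on the left it is the substituent of the carbon triple-bonded to N4, on the right that of the ring carbon joined to C5 and double-bonded to N4.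

Which member has the lower, that is the more negative, reaction energy is said only for differences above 1.0 kcal/mol; structures are not part of the comparison: reactants and products are those optimised at B3LYP-D3(BJ)/def2-SVP for both levels; both reaction energies are defined alike: the difference between the separate, relaxed molecules of the two sides, with the left-hand side subtracted; what is compared throughout is the electronic reaction energy in the gas phase.

Taken at B3LYP-D3(BJ)/def2-SVP, the reaction energy is -41.3 kcal/mol in the hydrogen member's case and -39.5 kcal/mol in the methyl member's, so that the hydrogen member lies 1.8 kcal/mol lower.

The hydrogen member has a reaction energy of -49.3 kcal/mol at ωB97M-V/def2-TZVP, the methyl member one of -47.2 kcal/mol, so that the hydrogen member lies 2.1 kcal/mol lower.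

The methyl member's reaction energy less the hydrogen member's equals the energy of an exchange on paper, in which the methyl member's reaction runs forwards and the hydrogen member's backwards.

The hydrogen member's reaction energy shifts by -8.0 kcal/mol between B3LYP-D3(BJ)/def2-SVP and ωB97M-V/def2-TZVP; the methyl member's shifts by -7.7 kcal/mol: the difference goes from +1.8 kcal/mol to +2.1 kcal/mol, a change of 0.3 kcal/mol.

In this class, where 1,143 pairs of 638 reactions are counted, a pair's difference changes by a median of 0.5 kcal/mol, against 7.4 kcal/mol for a reaction energy alone, both as sizes; in eight pairs out of ten the change is 1.1 kcal/mol or less; a lower member can be named at B3LYP-D3(BJ)/def2-SVP in 887 pairs: at ωB97M-V/def2-TZVP the same member is lower in 804, the other in none, and the call is too close in 83; the pairs counted for the class include this pair.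

If a pair is a new one of this class, take the difference as it stands at B3LYP-D3(BJ)/def2-SVP and use that value at ωB97M-V/def2-TZVP: eight pairs out of ten stay within 1.1 kcal/mol; the ranking is kept in 804 of 887 ranked pairs; single reaction energies are shifted at least twice as much, 7.4 kcal/mol against 0.5 kcal/mol in the median; agreement between the two settings is counted; the accuracy of either level is a separate matter.

This pair's own difference changes by 0.3 kcal/mol between the two settings, within the rule's 1.1 kcal/mol; at B3LYP-D3(BJ)/def2-SVP as at ωB97M-V/def2-TZVP, the lower reaction energy belongs to the hydrogen member.

How often such an estimate holds was counted on some computed cases of the class; for further cases it may hold less often.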